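`CC(C)[O:7][C:5]1(CC(F)(F)F)[N:8]=[N:1]1`

A: Start at C5. It carries an isopropoxy group through O7 and a trifluoroethyl group, whose methylene carbon is bonded directly to C5 and holds the trifluoromethyl group at its far end. The other two bonds of C5 go to N8 and N1, and those two nitrogens are joined to each other. The drawn ring has three atoms.

B: And the change as drawn?

A: The step reads `CC(C)[O:7][C:5]1(CC(F)(F)F)[N:8]=[N:1]1>>CC(C)[O:7][C:5]CC(F)(F)F.[N:8]#[N:1]`.

B: So C5-N8 and C5-N1 break, and N8-N1 is drawn double on the left and triple on the right. What do we call it?

A: As drawn, from left to right, this step is a loss of dinitrogen from a diazirine to a carbene.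

B: How high is the barrier, then? And what becomes of that number when we change the kind of energy, the level or the medium?

A: Energies are given in electronic energy at ωB97M-V/def2-TZVP//B3LYP-D3(BJ)/def2-SVP in the gas phase and a barrier is counted from the reactant at its lowest located minimum, unless something else is named. The calculation puts the step at a barrier of 30.3 kcal/mol in electronic energy above the reactant at its lowest located minimum at ωB97M-V/def2-TZVP//B3LYP-D3(BJ)/def2-SVP in the gas phase.

B: Add the vibrational zero point. What then?

A: That gives a barrier of 28.3 kcal/mol in electronic energy with zero-point energy above the reactant at its lowest located minimum at ωB97M-V/def2-TZVP//B3LYP-D3(BJ)/def2-SVP in the gas phase.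

B: And enthalpy?

A: Here the step has a barrier of 28.5 kcal/mol in enthalpy above the reactant at its lowest located minimum at ωB97M-V/def2-TZVP//B3LYP-D3(BJ)/def2-SVP in the gas phase.

B: Free energy?

A: The step carries a barrier of 27.8 kcal/mol in free energy (harmonic, 1 atm) above the reactant at its lowest located minimum at ωB97M-V/def2-TZVP//B3LYP-D3(BJ)/def2-SVP in the gas phase.

B: What does the treatment of low modes after Grimme do?

A: It places each vibration's entropy between that of a harmonic oscillator and that of a free rotor, the softer vibrations lying closer to the rotor, while zero-point energy and enthalpy stay harmonic. With it, the step has a barrier of 28.0 kcal/mol in free energy (low modes after Grimme, 1 atm) above the reactant at its lowest located minimum at ωB97M-V/def2-TZVP//B3LYP-D3(BJ)/def2-SVP in the gas phase.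

B: Now change the standard state in both treatments.

A: The harmonic treatment gives a barrier of 27.8 kcal/mol in free energy (harmonic, 1 M) above the reactant at its lowest located minimum at ωB97M-V/def2-TZVP//B3LYP-D3(BJ)/def2-SVP in the gas phase. The Grimme treatment gives a barrier of 28.0 kcal/mol in free energy (low modes after Grimme, 1 M) above the reactant at its lowest located minimum at ωB97M-V/def2-TZVP//B3LYP-D3(BJ)/def2-SVP in the gas phase.

B: Keep the geometries and change the level. What comes out?

A: One set of structures, the saddle point and the minima on both sides as optimised at B3LYP-D3(BJ)/def2-SVP, gives a barrier in electronic energy above the reactant at its lowest located minimum in the gas phase of 28.0 kcal/mol at B3LYP-D3(BJ)/def2-SVP, 26.3 kcal/mol at B3LYP/6-31G(d), 26.1 kcal/mol at B3LYP-D3(BJ)/6-31G(d), 32.5 kcal/mol at M06-2X/def2-TZVP and 30.3 kcal/mol at ωB97M-V/def2-TZVP.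

B: And each shift against the level of the geometry?

A: In the first comparison, from B3LYP-D3(BJ)/def2-SVP to B3LYP/6-31G(d)//B3LYP-D3(BJ)/def2-SVP the barrier, counted from the reactant at its lowest located minimum, falls by 1.7 kcal/mol; both barriers are in electronic energy in the gas phase. In the second, from B3LYP-D3(BJ)/def2-SVP to B3LYP-D3(BJ)/6-31G(d)//B3LYP-D3(BJ)/def2-SVP the barrier, counted from the reactant at its lowest located minimum, falls by 1.9 kcal/mol; both barriers are in electronic energy in the gas phase. In the third, from B3LYP-D3(BJ)/def2-SVP to M06-2X/def2-TZVP//B3LYP-D3(BJ)/def2-SVP the barrier, counted from the reactant at its lowest located minimum, rises by 4.5 kcal/mol; both barriers are in electronic energy in the gas phase.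

B: What about acetonitrile as the medium?

A: Going from the gas phase to a conductor-like polarizable continuum model of acetonitrile at B3LYP-D3(BJ)/def2-SVP, in electronic energy, moves the barrier, counted from the reactant at its lowest located minimum, by 0.9 kcal/mol: the two values count as about the same. Likewise, going from the gas phase to the SMD (solvation model based on density) continuum model of acetonitrile at B3LYP-D3(BJ)/def2-SVP, in electronic energy, moves the barrier, counted from the reactant at its lowest located minimum, by 0.4 kcal/mol: the two values count as about the same.

B: And toluene?

A: Going from the gas phase to a conductor-like polarizable continuum model of toluene at B3LYP-D3(BJ)/def2-SVP, in electronic energy, moves the barrier, counted from the reactant at its lowest located minimum, by 0.4 kcal/mol: the two values count as about the same. Likewise, going from the gas phase to the SMD (solvation model based on density) continuum model of toluene at B3LYP-D3(BJ)/def2-SVP, in electronic energy, moves the barrier, counted from the reactant at its lowest located minimum, by 0.0 kcal/mol: the two values count as about the same.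

B: Where does the step lead?

A: The path ends with a reaction energy that comes to 3.0 kcal/mol in electronic energy between the minima at the two ends of the path at B3LYP-D3(BJ)/def2-SVP in the gas phase. It also ends with a reaction energy that comes to -2.0 kcal/mol in electronic energy between the minima at the two ends of the path at ωB97M-V/def2-TZVP//B3LYP-D3(BJ)/def2-SVP in the gas phase.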